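Take the drawn structures as they stand, and tell me what you see: `C[C:8](C)=[C:5]=O.CC(=O)N(C)[C:9]#[C:3]C(F)(F)F>>CC(=O)N(C)[C:9]1=[C:3](C(F)(F)F)[C:8](C)(C)[C:5]1=O`. C8 carries two methyl groups and is doubly bonded to C5, and C5 carries the oxygen. In the other molecule, C9 carries a nitrogen with a methyl group and an acetyl group, while C3 carries the trifluoromethyl group. Partner A is `C[C:8](C)=[C:5]=O`, which bears C5 and C8, and partner B is `CC(=O)N(C)[C:9]#[C:3]C(F)(F)F`, which bears C3 and C9. As drawn, from left to right, this step is a [2+2] cycloaddition of a ketene with an alkyne to a cyclobutenone.

What has to change? Two bonds form, C8-C3 and C5-C9. C8-C5 drops to a single bond, and the triple bond C9-C3 ends up as a double bond. The product holds a ring of four carbon atoms. So you have two new bonds to watch. Do they grow in step, or does one run ahead? Where between reactant and product does the saddle point lie? Which partner gives electrons, and what does it cost to bend each partner into shape?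

A word on terms before we go on: the bond orders are of Wiberg's kind, in the IAO basis and the charges are IAO charges. Start with the geometry. The optimised saddle point has 2.76 Å for C8-C3 and 1.83 Å for C5-C9 at the transition state. How far has each bond come? C8-C3 has made 15% of its change in bond order, and C5-C9 has made 46% of its change in bond order. Along the path C8-C3 lags behind C5-C9. What does the motion across the saddle look like? The structure has a single imaginary frequency of 371i cm-1, and in that motion C5-C9 makes up 97% of the stretching of the two forming bonds in the imaginary mode. And the position on the path? On average the two forming bonds stand at 30% of their change in bond order at the transition state, and the saddle point is early. Along the path the bonds change in one stage.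

Now the electrons, and a word on energies: the setting, unless another is named: electronic energy, B3LYP-D3(BJ)/def2-SVP, the gas phase, with a barrier measured from the separated molecules. Among the frontier orbitals, the gap from the HOMO of partner A to the LUMO of partner B, 5.2 eV, is smaller than the gap from the HOMO of partner B to the LUMO of partner A, 6.3 eV. As for the charge itself, partner B has given up 0.11 e of charge at the transition state, and partner A has taken up 0.11 e of charge at the transition state.

How high is the climb, and what goes into it? In the calculation, the 23.6 kcal/mol of electronic energy to distort partner A, the 7.0 kcal/mol of electronic energy to distort partner B and the electronic interaction energy of -10.6 kcal/mol between them add up to the barrier of 20.0 kcal/mol in electronic energy above the separated molecules at B3LYP-D3(BJ)/def2-SVP in the gas phase. Where does the step end? The two sides are separated by a reaction energy of -53.8 kcal/mol in electronic energy between the separate, relaxed molecules of the two sides at B3LYP-D3(BJ)/def2-SVP in the gas phase.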